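The forecaster could see the structures, the bonds that change, the level and the medium; it could see no energy and no distance from the calculation. The step as drawn is this: `c1ncc(NC(=O)Nc2cc(C#N)ccc2C(C)(C)C)c[n:6]1.c1c([CH2:7][Br:1])ccc(F)c1>>c1c(NC(Nc2c(C(C)(C)C)ccc(C#N)c2)=O)cnc[n+:6]1[CH2:7]c1ccc(cc1)F.[Br-:1]`. The step is a displacement of halide from an alkyl halide by a pyridine-type ring nitrogen. On the left of the arrow stand the substrate and the fluorobenzyl bromide. In the substrate a urea links two rings. One is a benzene ring with a tert-butyl group and a cyano group; the other is a six-membered ring with two ring nitrogens, N6 among them. C7 is the methylene carbon of the bromide, bonded to Br1 and to the fluorinated ring. Two bonds change: N6-C7 forms and C7-Br1 breaks. In the product N6 bears a formal positive charge, and Br1 is bromide.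

The forecaster reasoned that two neutral molecules would become an ion pair, and it expected this charge separation to push the barrier up. It thought the second ring nitrogen should make N6 a poor nucleophile. It judged C7 an activated electrophile and bromide a good leaving group. The forecaster argued that the large urea system should stabilise the developing dipole. It expected the urea hydrogens to reach toward the departing bromide. It assumed that dispersion in the associated transition state would lower the number further. For the transition state the forecaster pictured a loose benzylic substitution. It expected C7-Br1 to be stretched well beyond its normal length. It expected N6-C7 to be well developed and somewhat longer than the final bond.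

Now to the calculation. The structures and energies were computed with a neural network potential, OrbMol v2. Values are gas-phase electronic energy, measured from the separate molecules, save where noted.

How high does the step climb? The calculation returns a barrier of 27.7 kcal/mol. The blind guess of 19.0 kcal/mol for the barrier proved 8.7 kcal/mol too low. The barrier belongs to one initial conformer.

Next, the shape around C7. The optimised saddle point has an angle N6-C7-Br1 of 166° at the transition state.

Wiberg bond orders and charges are those of GFN2-xTB. How far have the two bonds changed at the saddle point? The computed structure has a bond order of 0.39 for N6-C7 in the transition structure and a bond order of 0.41 for C7-Br1.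

Then the distances, taking the new bond on its own. The product has an N6-C7 length of 1.49 Å at the product end of the path. The saddle point has N6-C7 at 1.91 Å at the saddle point. The forecast of 2.05 Å for N6-C7 ended up 0.14 Å too long.

The bond to bromine comes next. The reactant has C7-Br1 at 1.96 Å at the path's start. In the saddle point the calculation places C7-Br1 at 2.61 Å in the transition structure. The guess of 2.55 Å for C7-Br1 lay 0.06 Å too short. The potential approximates ωB97M-V in def2-TZVPD.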